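Which bonds have to change in `CCO[C@H:1]1[O:6][O:7][O:8][CH2:2]1>>[O+:8]([O-:7])=[CH2:2].CCO[CH:1]=[O:6]`?

Two bonds have to break, C2-C1 and O7-O6, and two others each rise to a double bond, C2-O8 and O6-C1. The step drawn here, read from left to right, is a cycloreversion of a primary ozonide to a carbonyl oxide and a carbonyl compound.

Start with the reactant, `CCO[C@H:1]1[O:6][O:7][O:8][CH2:2]1`. It has a five-membered ring built from two carbons and three consecutive oxygens: C1 is bonded to O6, O6 to O7, O7 to O8, O8 to C2, and C2 closes the ring back to C1. All five ring links are drawn as single bonds. O6 and O8 each have one ring carbon as a neighbour, and O7, in the middle, has two oxygens as neighbours.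

The two ring carbons differ. C2 is a methylene carbon, bearing two hydrogens beyond its ring bonds. C1 bears one hydrogen and an ethoxy group, and it is the one stereocentre drawn in the molecule. The ethoxy group takes no part in the bond changes as drawn, and no hydrogen changes its atom.

Breaking C2-C1 and O7-O6 divides the ring into a fragment of three ring atoms and a fragment of two, and one molecule gives two. The three-atom fragment, `[O+:8]([O-:7])=[CH2:2]`, holds C2, O8 and O7: C2 is now a methylene end doubly bonded to O8, O8 bears a formal positive charge, and the terminal O7 bears a formal negative charge. The two-atom fragment with its ethoxy group, `CCO[CH:1]=[O:6]`, is ethyl formate: C1 is now a carbonyl carbon doubly bonded to O6, and it is no longer a stereocentre.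

Counted from the reactant at its lowest located minimum; in this class one molecule passes through the saddle point; all at B3LYP-D3(BJ)/def2-SVP in the gas phase, the geometries and harmonic frequencies too. Vibrations keep half a quantum each even at absolute zero: the zero-point energy; its change on the way to the saddle point goes into the barrier. This reaction's barrier: 14.0 kcal/mol in electronic energy, 12.2 kcal/mol with zero-point energy; the correction is -1.8 kcal/mol. 32 reactions of the class are counted: their median correction is -2.0 kcal/mol, and four of five run from -2.3 kcal/mol to -1.8 kcal/mol. For a further reaction of the class: its electronic barrier less 2.0 kcal/mol, margin 0.3 kcal/mol: enough in at least four of five counted reactions. For this reaction the median correction gives 12.0 kcal/mol, the computed barrier 12.2 kcal/mol: a gap of 0.2 kcal/mol, inside the margin.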